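What could the forecaster see, and what was hidden? It saw the drawn structures, the list of bonds that change, and the question asked; it saw no energy, no distance, no bond order. The reactant is `C[C:5](=[C:6]=O)/[N:8]=[N:1]/[C-:3]=[NH2+]`, an open chain. At one end C6 is the middle carbon of a cumulated unit, double-bonded both to C5 and to an oxygen. At the other end C3 is drawn with a negative formal charge, next to a nitrogen drawn with a positive one. Between them stand N8 and N1, joined by a double bond. The product is `C[C:5]1=[N:8][N:1]=[C:3](N)[C:6]1=O`, a ring of five atoms. One new bond, C6-C3, forms and closes that ring.

What did the forecaster make of this? The forecaster reasoned that a carbon drawn as an anion should attack the central carbon of the cumulated unit readily. It thought the charge-separated reactant would lie high in energy and would be eager to discharge its charges. The forecaster mistakenly judged that the chain as drawn would already hold the two reacting carbons near each other (the N8-N1 double bond is drawn E, which puts them on opposite sides), so that it expected no great reorganisation ahead of bonding. The forecaster concluded that the closure would release much energy. The climb was therefore expected to be low and the transition state to come early, with the new bond still long there.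

What has to be known to test this? Begin with the geometry of the saddle point. The calculation gives a C6-C3 distance of 2.60 Å at the transition state, and a C6-C3 distance of 1.53 Å at the product end of the path. Is this a true saddle point? The calculation finds a single imaginary frequency of 219i cm-1, and the path runs in one stage.

How far has the bonding gone at that point? A word on the measures: the charges are IAO charges and the bond orders are of Wiberg's kind, in the IAO basis, at B3LYP-D3(BJ)/def2-SVP. The calculation gives a C6-C3 bond order of 0.13 at the transition state, and C6-C3 stands at 9% of its change in bond order. The neighbouring bonds of the chain show a C6-C5 bond order of 1.48 and an N1-N8 bond order of 1.54. What of the charge on the attacking carbon? The calculation puts 0.00 e on C3 at the reactant end of the path and -0.03 e on C3 at the transition state. Its partner carries 0.39 e on C6 at the reactant end of the path and 0.38 e on C6 at the transition state.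

Only now the energies, and a convention is needed for them: what follows is electronic energy at ωB97M-V/def2-TZVP on geometries from B3LYP-D3(BJ)/def2-SVP in the gas phase wherever nothing else is named, with each barrier counted from the minimum at the reactant end of the path. For the whole closure the calculation gives a reaction energy of -57.9 kcal/mol in electronic energy between the minima at the two ends of the path at ωB97M-V/def2-TZVP//B3LYP-D3(BJ)/def2-SVP in the gas phase. For the climb it gives a barrier of -1.5 kcal/mol in electronic energy above the minimum at the reactant end of the path at ωB97M-V/def2-TZVP//B3LYP-D3(BJ)/def2-SVP in the gas phase.

Now the verdicts, item by item. On the height of the climb, the blind forecast of 7.0 kcal/mol for the barrier in electronic energy above the minimum at the reactant end of the path at ωB97M-V/def2-TZVP//B3LYP-D3(BJ)/def2-SVP in the gas phase came out 8.5 kcal/mol too high. On where the saddle point lies along the path, the blind forecast that the transition state would be early holds: this is an early transition state. On the length of the closing bond, the blind forecast of 2.35 Å for C6-C3 at the transition state came out 0.25 Å too short.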